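I start with what is drawn. One partner is `Fc1ccc([C:3]#[N+:8][O-:6])cc1`. Its reacting atoms are C3, N8 and O6, in a row. C3 carries the fluorophenyl ring. O6 carries the formal negative charge, N8 the positive one. The other partner is `C[C:5](F)=[CH2:9]`. C5 bears a methyl group and a fluorine. C9 is a plain methylene end.

Now the fork. The two ends of the three-atom unit can meet the two alkene carbons in two ways. On the substituted carbon at carbon path, C3-C5 forms and O6-C9 forms, and the product is `C[C@:5]1(F)[C:3](c2ccc(F)cc2)=[N:8][O:6][CH2:9]1`. On the substituted carbon at oxygen path, C3-C9 forms and O6-C5 forms, and the product is `C[C@:5]1(F)[O:6][N:8]=[C:3](c2ccc(F)cc2)[CH2:9]1`. Either way I get a five-membered ring of one oxygen, one nitrogen and three carbons. What differs is the neighbour of the carbon with methyl and fluorine. I commit to that picture and move on.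

What would one expect from the structures alone? The forecaster reasoned that C3 should be the electrophilic end of the three-atom unit and O6 the nucleophilic end. It reasoned that methyl and fluorine would leave C5 short of electrons and make C9 the nucleophilic end of the double bond. The forecaster argued that this pairing should put C9 with C3 and C5 with O6. The forecaster thought that bringing C5 with its two groups up to the aryl-bearing C3 would be awkward, while the small oxygen end should tolerate it. It also expected that a carbon with both a fluorine and a ring oxygen would gain from lone-pair donation into the carbon-fluorine antibond, and that some of this gain should already be present at the transition state. The forecaster expected that the substituted carbon at oxygen path would have the advantage by a clear gap.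

I need a convention for energies here: barriers are counted from the separated molecules; unless something else is named they are given in electronic energy, in the gas phase, at ωB97M-V/def2-TZVP//B3LYP-D3(BJ)/def2-SVP. On the ordering of the two barriers, the blind forecast that the substituted carbon at oxygen path would have the lower barrier holds: the barrier in electronic energy above the separated molecules at ωB97M-V/def2-TZVP//B3LYP-D3(BJ)/def2-SVP in the gas phase on the substituted carbon at oxygen path, 14.7 kcal/mol, is lower than that on the substituted carbon at carbon path, 18.8 kcal/mol. The blind forecast of 4.0 kcal/mol for the gap by which the substituted carbon at oxygen path would lie below the other, both barriers taken in electronic energy above the separated molecules at ωB97M-V/def2-TZVP//B3LYP-D3(BJ)/def2-SVP in the gas phase, came out 0.1 kcal/mol too small, which counts as a hit.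

Now I follow each path to its saddle point. In both, the reacting atoms form a ring of five atoms. I take the substituted carbon at carbon path as my starting case. The optimised structure has 2.19 Å for C3-C5 and 2.24 Å for O6-C9 at the transition state of the substituted carbon at carbon path. Then the other one. There I find 2.23 Å for C3-C9 and 2.40 Å for O6-C5 at the transition state of the substituted carbon at oxygen path. As for where these points lie along the way, the transition state is early in both paths.

Next I ask what the atoms carry at the two saddle points. A word on terms: by bond order is meant the Wiberg bond order in the IAO basis, by charge the IAO charge, at B3LYP-D3(BJ)/def2-SVP. I look at the aryl-bearing carbon: the charge on C3 at the transition state of the substituted carbon at oxygen path, 0.04 e, and that at the transition state of the substituted carbon at carbon path, 0.02 e, are about the same. I look at the oxygen end: the charge on O6 at the transition state of the substituted carbon at carbon path, -0.29 e, is more positive than that at the transition state of the substituted carbon at oxygen path, -0.33 e. The alkene carbons come next. The substituted carbon at carbon path shows 0.26 e on C5 at the transition state of the substituted carbon at carbon path and -0.28 e on C9. The substituted carbon at oxygen path shows 0.34 e on C5 at the transition state of the substituted carbon at oxygen path and -0.37 e on C9.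

What about the product side? In the calculation, the reaction energy in electronic energy between the separate, relaxed molecules of the two sides at ωB97M-V/def2-TZVP//B3LYP-D3(BJ)/def2-SVP in the gas phase on the substituted carbon at oxygen path, -58.1 kcal/mol, is lower than that on the substituted carbon at carbon path, -46.3 kcal/mol.

I also check the barriers at the level of the geometries themselves: the barrier in electronic energy above the separated molecules at B3LYP-D3(BJ)/def2-SVP in the gas phase on the substituted carbon at oxygen path, 9.8 kcal/mol, is lower than that on the substituted carbon at carbon path, 13.5 kcal/mol.

Now I commit to the verdict. Computed from the common zero, the barrier in electronic energy above the separated molecules at ωB97M-V/def2-TZVP//B3LYP-D3(BJ)/def2-SVP in the gas phase of the substituted carbon at carbon path lies 4.1 kcal/mol above that of the substituted carbon at oxygen path. With both barriers on hand, the substituted carbon at oxygen path is favoured over the substituted carbon at carbon path, of the paths computed.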